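In `N=C1OC[CH2:6][O:9]1`, C6 is a methylene carbon of the ring: it carries H6a and H6b, and its two other neighbours are O9 and a second methylene carbon. O9 links C6 to the ring carbon that bears the imine group, whose nitrogen is doubly bonded to that carbon and carries one hydrogen. The ring has five atoms, three carbons and two oxygens. The second oxygen closes it, joining the imine-bearing carbon to the second methylene carbon. The step as drawn is `N=C1OC[CH2:6][O:9]1>>[H][H].[H]/N=C1\OC[C-:6]=[O+:9]1`. The steps of its class are taken from two public data sets and computed anew: those in which the same pattern of bonds between the same elements forms, breaks and changes in order.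

Three of the four changes concern the two hydrogens on C6. C6-H6a breaks, C6-H6b breaks, and H6a-H6b forms. Both hydrogens leave the same carbon and depart as one molecule, `[H][H]`. The second methylene carbon keeps its two hydrogens, and the hydrogen on nitrogen stays where it is. At the saddle point C6, H6a and H6b form a ring of three atoms. The fourth change lies outside that ring: O9-C6 rises to a double bond.

What is new in `[H]/N=C1\OC[C-:6]=[O+:9]1` sits at C6 and O9. C6 bears no hydrogen and a formal negative charge, with O9 and the second methylene carbon as its two neighbours. O9 bears a formal positive charge and keeps its bond to the imine-bearing carbon, which gives it three bonds in all. The two formal charges cancel, and the molecule is neutral overall. The five-membered ring of the reactant is still closed in the product.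

Barriers from the minimum at the reactant end of the path, in electronic energy, in the gas phase, on geometries optimised at B3LYP-D3(BJ)/def2-SVP. Between B3LYP/def2-SVP and B3LYP-D3(BJ)/def2-SVP this step's barrier moves by -0.6 kcal/mol: from 89.6 kcal/mol to 89.0 kcal/mol. The class's own record, 75 steps computed alike: a median move of -0.7 kcal/mol, eight of ten from -0.9 kcal/mol to -0.5 kcal/mol: this step lies inside that span. A next step of this class computed alike: its barrier at B3LYP/def2-SVP plus the class's median, give or take 0.2 kcal/mol, is what to expect at B3LYP-D3(BJ)/def2-SVP: it held in eight of ten or more of these steps. On this step itself 89.6 kcal/mol with the median added gives 88.9 kcal/mol, 0.1 kcal/mol from the 89.0 kcal/mol at B3LYP-D3(BJ)/def2-SVP: within that allowance; taken as it is, the barrier at B3LYP/def2-SVP misses that at B3LYP-D3(BJ)/def2-SVP by 0.6 kcal/mol; this step is itself among the 75 steps counted.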